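Cyanomethyl member: `N#CC[C:8]#[N+:3][S-:2].FC(F)(F)/[N:7]=[CH:5]/c1ccccc1>>N#CC[C:8]1=[N:3][S:2][C@H:5](c2ccccc2)[N:7]1C(F)(F)F`

Trifluoromethyl member: `FC(F)(F)[C:8]#[N+:3][S-:2].FC(F)(F)/[N:7]=[CH:5]/c1ccccc1>>FC(F)(F)[C:8]1=[N:3][S:2][C@H:5](c2ccccc2)[N:7]1C(F)(F)F`

The two reactions shown share their class: either one, taken from left to right as drawn, is a 1,3-dipolar cycloaddition of a nitrile sulfide to an imine.

Same in both: the imine on the left-hand side, with N7 double-bonded to C5, a trifluoromethyl group on N7, and a phenyl ring and a hydrogen on C5. Its partner on that side is a nitrile sulfide, a chain of C8, N3 and S2 with C8-N3 drawn triple, a positive charge on N3 and a negative charge on S2. The right-hand side of each reaction is one neutral molecule holding a five-membered ring. That ring runs C8, N3, S2, C5, N7 and back to C8. Two bonds are new on the right: C8-N7 and S2-C5. None of the drawn bonds breaks outright. C8-N3 is drawn double on the right, N7-C5 drops to a single bond, and the charges on N3 and S2 are gone. Now the one group that changes. The cyanomethyl member has a cyanomethyl group on C8, bonded through its methylene carbon, and the cyano group hangs on that methylene carbon. The trifluoromethyl member has a trifluoromethyl group on C8, bonded through its carbon. On both sides of each reaction, that group sits directly on C8, an atom whose bonds change.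

Either member's reaction energy is a difference between the separate, relaxed molecules of the two sides: right-hand side less left-hand side; the four numbers rest on the structures optimised in the gas phase; the four reaction energies are electronic energies, computed at B3LYP-D3(BJ)/def2-SVP; two reaction energies within 1.0 kcal/mol of each other are too close to call; otherwise the more negative one is named as the lower.

The cyanomethyl member has a reaction energy of -41.1 kcal/mol in the gas phase, the trifluoromethyl member one of -39.7 kcal/mol, so that the cyanomethyl member lies 1.4 kcal/mol lower.

The cyanomethyl member's reaction energy in a conductor-like polarizable continuum model of toluene amounts to -38.5 kcal/mol, the trifluoromethyl member's to -39.3 kcal/mol: a difference of 0.8 kcal/mol, too close to call.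

The trifluoromethyl member's reaction energy less the cyanomethyl member's equals the energy of an exchange on paper, in which the trifluoromethyl member's reaction runs forwards and the cyanomethyl member's backwards.

The step from the gas phase to the conductor-like model of toluene changes the reaction energy of the cyanomethyl member by +2.6 kcal/mol and that of the trifluoromethyl member by +0.4 kcal/mol: the difference goes from +1.4 kcal/mol to -0.8 kcal/mol, a change of 2.2 kcal/mol.

Within the class (67 counted pairs from 56 reactions), the median shift of a reaction energy is 1.3 kcal/mol in size, the median change of a difference 0.9 kcal/mol; eight in ten differences change by 1.2 kcal/mol or less; a lower member is named in the gas phase in 51 pairs; in the conductor-like model of toluene that member stays lower in 50, gives way in none, and the call is too close in 1; this pair is part of that count.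

For a pair of the class that was not counted, carry the difference in the gas phase over unchanged; eight times out of ten the difference in the conductor-like model of toluene lies within 1.2 kcal/mol of that; in 50 of the 51 ranked pairs the lower member stays the same; for a single reaction energy the median shift is 1.3 kcal/mol, above the difference's 0.9 kcal/mol yet under two times that; the accuracy of the continuum model is not what these counts test.

The rule, applied to this pair, misses by 2.2 kcal/mol, outside the 1.2 kcal/mol allowed; in the gas phase the lower reaction energy belongs to the cyanomethyl member; in the conductor-like model of toluene the call is too close.

How often such an estimate holds was counted on some computed cases of the class; for further cases it may hold less often.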